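Read the step from its drawing: `Clc1ccccc1[C:4]#[N+:7][N-:1][C:9](C1CC1)=[O:3]>>Clc1ccccc1-[c:4]1[o:3][c:9](C2CC2)[n:1][n:7]1`. On the left, C4 carries a phenyl ring with a chlorine on the ring carbon next to the point of attachment. C4 is triply bonded to N7, which bears a formal positive charge. N7 is bonded to N1, which bears a formal negative charge. N1 is bonded to C9, and C9 carries a cyclopropyl group and a double bond to O3.

The step drawn here, read from left to right, is a ring closure of an N-acyl nitrile imine to a 1,3,4-oxadiazole.

What has to change? The product holds a five-membered ring, made of two carbons, two nitrogens and one oxygen. One bond forms, C4-O3, and that closes the ring. No bond breaks. In the drawn product, C9-O3 drops to a single bond, N1-C9 rises to a double bond, and C4-N7 is a ring bond that has given up its triple bond. The open questions are how far these changes have gone at the transition state, and what the step costs.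

Start with the distance that has to close. How close do the two atoms come at the saddle point? The optimised structure has C4-O3 at 2.28 Å at the transition state, and the chain ends with C4-O3 at 1.37 Å at the product end of the path.

How much bonding is there at that distance? Here, by bond order is meant the Wiberg bond order in the IAO basis, by charge the IAO charge, at B3LYP-D3(BJ)/def2-SVP. The new bond stands at a C4-O3 bond order of 0.22 at the transition state. C4-O3 has covered 18% of the way to its product bond order.

What about the bonds that have to rearrange around the ring? The transition state has an N1-C9 bond order of 1.20, a C4-N7 bond order of 2.19 and a C9-O3 bond order of 1.61.

Do the two atoms that meet change their charges on the way? The calculation assigns a charge of 0.09 e on C4 at the reactant end of the path and a charge of 0.18 e on C4 at the transition state. For the other partner of the new bond, it assigns a charge of -0.48 e on O3 at the reactant end of the path and a charge of -0.46 e on O3 at the transition state.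

Where between the two ends does this structure lie? In the calculation, the saddle point is early. What shape does the path take? Here, the path runs in one stage.

Now the energies, for which unless the sentence names something else, read every energy as enthalpy at ωB97M-V/def2-TZVP on geometries from B3LYP-D3(BJ)/def2-SVP in the gas phase and every barrier as measured from the minimum at the reactant end of the path. How high is the climb to the saddle point? The calculation gives a barrier that comes to 4.1 kcal/mol above the minimum at the reactant end of the path, in enthalpy at ωB97M-V/def2-TZVP//B3LYP-D3(BJ)/def2-SVP in the gas phase.

Where does the step end? The closed ring lies at a reaction energy that comes to -36.0 kcal/mol between the minima at the two ends of the path, in enthalpy at ωB97M-V/def2-TZVP//B3LYP-D3(BJ)/def2-SVP in the gas phase.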